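I start with what is drawn. The reactant is `CCNC(O)=C(C)C`, with labels `C[C:9](C)=[C:7](O)[NH:8][CH2:4][CH3:3]`. C9 is an alkene carbon that carries two methyl groups. Its partner C7 carries a hydroxyl group and the nitrogen N8. N8 bears one hydrogen and an ethyl group, made of the methylene C4 and the methyl C3. The product is `[CH2-:4]/[NH+:8]=[C:7](/O)[C:9](C)(C)[CH3:3]`. There C9 carries three methyl groups, N8 is drawn with a positive charge, and C4 is drawn as a methylene end with a negative charge.

Now the bonds. C3-C9 forms. C4-C3 breaks. The methyl group leaves the ethyl chain and lands on the alkene carbon. I count the reacting atoms: C3, C4, N8, C7, C9. They make a ring of five atoms at the transition state.

What would one expect from the drawings alone? The forecaster reasoned that a product with separated charges should lie high above the neutral reactant. It reasoned that the transition state should therefore look like the product, so it expected a late one. The forecaster thought that moving an intact methyl group between two carbons should be costly, and it expected the barrier to be very high. The forecaster argued that the methyl could not be well bonded to both ends at once, so it expected C4-C3 to change before C3-C9. It expected no intermediate, and the path should run in one stage.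

I need conventions before I walk the path. On the energies: energies are given in electronic energy at B3LYP-D3(BJ)/def2-SVP in the gas phase, unless something else is named, and a barrier is counted from the minimum at the reactant end of the path. On the bonds: by bond order is meant the Wiberg bond order in the IAO basis.

I go to a point on the way up and look at where the methyl carbon stands between its two partners. The calculation gives this much: 25% into the stretch of the path in which the bonds change, the electronic energy at B3LYP-D3(BJ)/def2-SVP in the gas phase stands at 65.6 kcal/mol above the minimum at the reactant end of the path; C3-C9 is 2.45 Å long (bond order 0.12), C4-C3 is 2.12 Å long (0.80).

Next I want the top. Where does it lie? In the calculation, the transition state comes at 56% of the stretch of the path in which the bonds change. The climb comes out as a barrier of 82.7 kcal/mol in electronic energy above the minimum at the reactant end of the path at B3LYP-D3(BJ)/def2-SVP in the gas phase. A second level on the same geometry gives a barrier of 88.5 kcal/mol in electronic energy above the minimum at the reactant end of the path at ωB97M-V/def2-TZVP//B3LYP-D3(BJ)/def2-SVP in the gas phase. On the height: the blind forecast of 72.0 kcal/mol for the barrier in electronic energy above the minimum at the reactant end of the path at B3LYP-D3(BJ)/def2-SVP in the gas phase came out 10.7 kcal/mol too low. On the position: the blind forecast that the transition state would be late does not hold: judged by how far the bond changes have come, the transition state is central.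

Then the sequence of the two bonds. How far along does each one stand at its own midpoint? For the old bond the calculation finds that C4-C3 reaches half of its change at 50% of the stretch of the path in which the bonds change. For the new bond it finds that C3-C9 reaches half of its change at 58% of that stretch. On the sequence: the blind forecast that C4-C3 would change before C3-C9 along the path has the numbers leaning its way: they put C4-C3 ahead, though not by enough on every measure for a firm call.

Now I step past the top and look at the same two distances again. On the product side, 77% into the stretch of the path in which the bonds change, the electronic energy at B3LYP-D3(BJ)/def2-SVP in the gas phase stands at 75.2 kcal/mol above the minimum at the reactant end of the path; C3-C9 is 2.00 Å long (bond order 0.75), C4-C3 is 2.55 Å long (0.18).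

One question is left. Does anything else happen along the way, a second event or a resting place? On the shape of the path: the blind forecast that the path would run in one stage holds: the path has a single stage.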